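`COC(OC)[N+:4]([BH3-:3])=[C:9](C)C`

H3-C9 has to form and B3-H3 has to break in the step `COC(OC)[N+:4]([BH3-:3])=[C:9](C)C>>COC(OC)[N:4]([BH2:3])[CH:9](C)C`. The step drawn here, read from left to right, is a hydride shift from boron to carbon in the Lewis adduct of a borane and an imine. The step starts from the Lewis adduct of the borane and the imine, and the B-N bond stays; the saddle point and the path are computed here for that adduct alone, in the gas phase.

Read the left side atom by atom. B3 carries three hydrogens, H3 among them, and a formal negative charge. B3 is bonded to N4, which carries a formal positive charge. N4 stands in a double bond to C9, and C9 bears two methyl groups. The remaining substituent on N4 is a carbon with two methoxy groups and one hydrogen.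

Now the right side. The former H3 is bonded to C9, which keeps its two methyl groups. C9 has three neighbours on the left and four on the right. B3 keeps two hydrogens, and neither B3 nor N4 carries a formal charge. C9-N4 drops to a single bond. B3-N4 is drawn single on both sides. The carbon with the two methoxy groups is drawn alike on both sides too. H3 passes from B3 to C9, and N4 stays bonded to both. What the drawings leave open is the energy of this passage and the place of its saddle point on the path.

Numbers now enter under two conventions. Unless something else is named, an energy here is an electronic energy at B3LYP-D3(BJ)/def2-SVP in the gas phase and a barrier is counted from the minimum at the reactant end of the path. Further, by bond order is meant the Wiberg bond order in the IAO basis, by charge the IAO charge.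

Where does H3 stand between B3 and C9? At 1% of the stretch of the path in which the bonds change, the electronic energy at B3LYP-D3(BJ)/def2-SVP in the gas phase is 18.1 kcal/mol above the minimum at the reactant end of the path, with H3-C9 at 2.13 Å (bond order 0.04), B3-H3 at 1.24 Å (0.89).

The saddle point of this path is the next place to find. Where does the transition state lie? The transition state comes at 14% of the stretch of the path in which the bonds change.

How high does that saddle point stand? The calculation gives an 18.5 kcal/mol barrier in electronic energy above the minimum at the reactant end of the path at B3LYP-D3(BJ)/def2-SVP in the gas phase. Beside it stands a 17.4 kcal/mol barrier in electronic energy above the minimum at the reactant end of the path at ωB97M-V/def2-TZVP//B3LYP-D3(BJ)/def2-SVP in the gas phase.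

How far have H3-C9 and B3-H3 changed at the transition state? At the transition state the two forming and breaking bonds stand, on average, at 13% of their change in bond order; under 40% counts as early and over 60% as late, so it is early; the per cent of the stretch measures something else, the place on the way.

Along the path the bonds change in one stage. What has become of B3-H3 and H3-C9 further on? At 96% of the stretch of the path in which the bonds change, the electronic energy at B3LYP-D3(BJ)/def2-SVP in the gas phase is 1.2 kcal/mol below the minimum at the reactant end of the path, with H3-C9 at 1.12 Å (bond order 0.87), B3-H3 at 1.97 Å (0.05).

How much remains? From the point at 96% of that stretch the energy has 26.4 kcal/mol yet to fall to the minimum at the product end of the path. The step carries a reaction energy of -27.6 kcal/mol in electronic energy between the minima at the two ends of the path at B3LYP-D3(BJ)/def2-SVP in the gas phase.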